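`Cl[c:6]1[cH:7][cH:10][c:13]([O:9][CH2:8][CH:2]=[CH2:3])[cH:11][cH:1]1>>Cl[C:6]1=[CH:7][C@@H:10]([CH2:3][CH:2]=[CH2:8])[C:13](=[O:9])[CH:11]=[CH:1]1`

`N#C[c:6]1[cH:7][cH:10][c:13]([O:9][CH2:8][CH:2]=[CH2:3])[cH:11][cH:1]1>>N#C[C:6]1=[CH:7][C@@H:10]([CH2:3][CH:2]=[CH2:8])[C:13](=[O:9])[CH:11]=[CH:1]1`

One class holds both reactions shown: taken from left to right as drawn, either one is a Claisen-type [3,3]-sigmatropic rearrangement of an allyl vinyl or allyl aryl ether, sulfide or amine.

One change separates the two reactions: the chloro member has a chlorine atom on C6 where the cyano member has a cyano group. Left-hand side, both members: a benzene ring of C6, C7, C10, C13, C11 and C1, with O9 on C13 and the allyl chain O9, C8, C2, C3 ending in the drawn double bond to C3. Right-hand side, both members: the same six carbons as a ring ketone, with C10 carrying the allyl chain through C3 and C8 as the chain's methylene end. New on the right: C10-C3 forms. Gone from the left: O9-C8 breaks. C13-O9 rises to a double bond, the carbonyl. In the chain, C8-C2 rises to a double bond and C2-C3 drops to a single bond. In the ring, C10-C13 and C10-C7 each drop to a single bond, while C7-C6 and C1-C11 rise to double bonds. The changed group sits on C6 on each side. C6 is an atom of the new C7-C6 double bond, two bonds from C10 through C7 and three bonds from C13.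

Structures are not part of the comparison: reactants and products are those optimised at B3LYP-D3(BJ)/def2-SVP for both levels; one definition serves both members: right-hand side less left-hand side, taken between the reactant and the product, each at its lowest located minimum; lower means further towards the negative; at 1.0 kcal/mol or less apart, two reaction energies are too close to call; only the level changes; the reaction energies stay electronic and in the gas phase.

At B3LYP-D3(BJ)/def2-SVP the reaction energy of the chloro member is 11.3 kcal/mol and that of the cyano member 13.0 kcal/mol; the two differ by 1.7 kcal/mol, with the chloro member the lower.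

At ωB97M-V/def2-TZVP the chloro member shows a reaction energy of 9.8 kcal/mol, the cyano member one of 11.4 kcal/mol: the chloro member is lower in reaction energy by 1.6 kcal/mol.

The cyano member's reaction energy less the chloro member's equals the energy of an exchange on paper, in which the cyano member's reaction runs forwards and the chloro member's backwards.

As the level changes, the chloro member's reaction energy shifts by -1.5 kcal/mol, the cyano member's by -1.6 kcal/mol; the difference reads +1.7 kcal/mol at B3LYP-D3(BJ)/def2-SVP and +1.6 kcal/mol at ωB97M-V/def2-TZVP and so changes by 0.1 kcal/mol.

For 1,459 pairs from 1,490 reactions of the class, a reaction energy shifts by 1.1 kcal/mol in the median, a difference by 0.7 kcal/mol (sizes only); eight in ten differences change by 1.5 kcal/mol at most; of 1,071 pairs with a lower member at B3LYP-D3(BJ)/def2-SVP, that member is still the lower at ωB97M-V/def2-TZVP in 929, the other one in 1, and the call is too close in 141; this pair is part of that count.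

For one more pair from the class, the difference at ωB97M-V/def2-TZVP can be put equal to the one at B3LYP-D3(BJ)/def2-SVP, a rule that is off by 1.5 kcal/mol or less eight times out of ten; the ranking is kept in 929 of 1,071 ranked pairs; the 0.7 kcal/mol of a difference compares with 1.1 kcal/mol for a reaction energy on its own: larger, though not double; whether either level is right in itself, these counts do not say.

Held against that rule, this pair's difference changes by 0.1 kcal/mol, within the rule's 1.5 kcal/mol; the chloro member stays the lower member, at B3LYP-D3(BJ)/def2-SVP and at ωB97M-V/def2-TZVP.

How often such an estimate holds was counted on some computed cases of the class; for further cases it may hold less often.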